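At the reactant end of the path, before any bond has started to change, two partners are present: an amine borane and a ketone. The step as drawn is `[BH3-:6][NH3+:1].FC(F)[C:9](c1ccc(Br)cc1)=[O:5]>>[BH2:6][NH2:1].FC(F)[C@@H:9](c1ccc(Br)cc1)[OH:5]`. As drawn, from left to right, this step is a transfer of two hydrogens from an amine borane to a carbonyl group.

The amine borane `[BH3-:6][NH3+:1]` consists of one boron atom, B6, joined to one nitrogen atom, N1. B6 carries three hydrogens and a formal negative charge, and N1 carries three hydrogens and a formal positive charge. One hydrogen on each atom takes part in the step: H6 on B6 and H1 on N1. The other four stay in place, two on B6 and two on N1.

The ketone `FC(F)[C:9](c1ccc(Br)cc1)=[O:5]` has its carbonyl carbon C9 double-bonded to O5, and O5 has no other neighbour. C9 bears two other groups. One is a difluoromethyl group, whose carbon carries two fluorines and one hydrogen. The other is a phenyl ring with a bromine atom para to its link to the carbonyl carbon. Neither group has a bond that changes in this step.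

Two bonds form, H6-C9 and H1-O5, and two bonds break, B6-H6 and H1-N1. So H6 passes from boron to carbon, and H1 passes from nitrogen to oxygen. C9-O5 drops to a single bond.

One product is `[BH2:6][NH2:1]`, neutral as drawn, with B6 and N1 still joined and each bearing two hydrogens. Each of these two atoms has four neighbours in the amine borane and three in this product. The other product is the alcohol `FC(F)[C@@H:9](c1ccc(Br)cc1)[OH:5]`, in which O5 carries the former H1. C9 has three neighbours in the ketone and four in the alcohol: the former H6, O5, the difluoromethyl group and the bromophenyl ring. These four groups are all different, and the drawing gives one configuration at this centre.

Energies are electronic, at B3LYP-D3(BJ)/def2-SVP in the gas phase, counted from the complex of the two partners; how far a bond has come means the share made of its change in Wiberg bond order between the path's two ends. The barrier comes to 7.1 kcal/mol, the reaction energy to -20.7 kcal/mol. The saddle point has H1-O5 at 1.43 Å (bond order 0.25), H6-C9 at 1.41 Å (bond order 0.39), H1-N1 at 1.12 Å (bond order 0.65) and B6-H6 at 1.36 Å (bond order 0.52). On the mean the four forming and breaking bonds have come 35% of their way at the saddle point; the 148 steps of its class computed alike show a median of 38%, eight of ten between 34% and 40%: this step lies at the lower edge of that span, within a point of its end. Up to a reaction energy of -16.1 kcal/mol, their median, these steps make up the more downhill half, with saddle points at a median of 37%; the other half at 39%: in this class the bonds have come less far at the saddle points of the more downhill steps; this step is of the more downhill half. Beside two other classes computed alike, from the most downhill on, each with its median reaction energy and the median of how far the bonds have come at its saddle points: 83 steps of the kind an addition of a singlet carbene to an alkyne (a cyclopropene forms): -66.5 kcal/mol, 25%; this step's own class, 148 steps: -16.1 kcal/mol, 38%; 528 steps of the kind a [1,5]-sigmatropic hydrogen shift: -3.2 kcal/mol, 49%. In this step's class the bonds have come within 4 points of the class's median in eight of ten or more of the steps: so much to allow for on a next step of the class; less far the more downhill that next step is.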